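The forecaster's first thought on seeing the structures was of the two ends that would meet. The reaction as drawn is `Fc1ccccc1[C:4]#[N+:2][S-:3].Cl[C:5]#[CH:9]>>Fc1ccccc1-[c:4]1[n:2][s:3][cH:9][c:5]1Cl`. As drawn, from left to right, this step is a 1,3-dipolar cycloaddition of a nitrile sulfide to an alkyne. Partner A is `Fc1ccccc1[C:4]#[N+:2][S-:3]`, which bears N2, S3 and C4, and partner B is `[CH:9]#[C:5]Cl`, which bears C5 and C9. In partner A, C4 carries the fluorophenyl ring and is joined to N2, and N2 is joined to S3. The bond between C4 and N2 is drawn triple. In partner B, C5 carries the chlorine, C9 carries the hydrogen, and the bond between them is drawn triple as well. Two bonds form, C4-C5 and S3-C9, and a ring closes through N2.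

The forecaster reasoned that large, soft sulfur with diffuse orbitals would begin to bond at long range. It expected S3-C9 to stay distant from its final length when the barrier was crossed. It expected C4-C5 to be much more developed at that point. For the barrier, the forecaster reasoned that the dipole would be reactive and the alkyne small. It thought that the free energy counted from the preformed complex would still carry an entropic penalty for locking the two partners into the cyclic arrangement. The forecaster concluded from these two thoughts on one figure for the barrier. For the look of the transition state, the forecaster pictured long forming bonds and an alkyne that would be bent very little. The forecaster judged that C4-C5 would already be substantially engaged and that the transition state would be central.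

The calculation can now be taken one question at a time, and the opening question concerns the geometry of the saddle point. For the carbon-carbon contact the calculation gives a C4-C5 distance of 1.44 Å at the product end of the path and a C4-C5 distance of 2.36 Å at the transition state. The forecast of 2.20 Å for C4-C5 is 0.16 Å shorter than the calculated value. The contact between S3 and C9 has an S3-C9 distance of 1.72 Å at the product end of the path and an S3-C9 distance of 2.68 Å at the transition state. The forecast of 2.60 Å for S3-C9 is 0.08 Å shorter than the calculated value and counts as a hit.

Bond orders come next. The bond orders are of Wiberg's kind, in the IAO basis and the charges are IAO charges, at B3LYP-D3(BJ)/def2-SVP. For the two forming bonds, the bond order of C4-C5 at the transition state, 0.21, and that of S3-C9, 0.25, are about the same. The two bonds drawn triple in the partners stand at a C4-N2 bond order of 2.18 at the transition state and a C5-C9 bond order of 2.57. C4-C5 has covered 17% of the way to its product bond order, and S3-C9 has covered 20% of the way to its product bond order. On average the two forming bonds stand at 19% of their change in bond order, and the optimised structure has a synchronicity of 0.92 at the transition state. S3-C9 and C4-C5 are about equally far along at the transition state. C4-C5 thus does not have the large lead over S3-C9 that the forecaster expected. Along the path the bonds change in one stage. The blind forecast that the transition state would be central does not hold: the saddle point is early.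

Charge between the partners is the following question. Partner A has given up 0.09 e of charge at the transition state, and partner B has taken up 0.09 e of charge at the transition state. Atom by atom, S3 has a charge of -0.09 e on S3 at the reactant end of the path and a charge of 0.06 e on S3 at the transition state. The other end of the dipole, C4, has a charge of 0.12 e on C4 at the reactant end of the path and a charge of 0.12 e on C4 at the transition state. On partner B, C5 has a charge of -0.12 e on C5 at the reactant end of the path and a charge of -0.15 e on C5 at the transition state.

What remains is the energy of the step. Barriers are counted from the complex of the two partners; unless something else is named they are given in free energy (harmonic, 1 M), in the gas phase, at ωB97M-V/def2-TZVP//B3LYP-D3(BJ)/def2-SVP. The step as a whole comes with a -78.7 kcal/mol reaction energy in free energy (harmonic, 1 M) between the minima at the two ends of the path at ωB97M-V/def2-TZVP//B3LYP-D3(BJ)/def2-SVP in the gas phase. Continuum models of the medium enter at this point. Going from the gas phase to the SMD (solvation model based on density) continuum model of acetonitrile at B3LYP-D3(BJ)/def2-SVP, in electronic energy, raises the barrier, counted from the separated molecules, by 1.9 kcal/mol. Going from the gas phase to the SMD (solvation model based on density) continuum model of toluene at B3LYP-D3(BJ)/def2-SVP, in electronic energy, raises the barrier, counted from the separated molecules, by 1.5 kcal/mol. The height of the climb is the last question. On the geometries optimised at B3LYP-D3(BJ)/def2-SVP, the saddle point's and those of the minima on both sides, the barrier in free energy (harmonic, 1 M) above the complex of the two partners in the gas phase comes to 16.8 kcal/mol at B3LYP-D3(BJ)/def2-SVP, 20.6 kcal/mol at M06-2X/def2-TZVP, 16.5 kcal/mol at PBE0-D3(BJ)/def2-TZVP, 20.4 kcal/mol at ωB97X-D/6-311+G(d,p) and 18.9 kcal/mol at ωB97M-V/def2-TZVP. The blind forecast of 19.0 kcal/mol for the barrier in free energy (harmonic, 1 M) above the complex of the two partners at ωB97M-V/def2-TZVP//B3LYP-D3(BJ)/def2-SVP in the gas phase lies 0.1 kcal/mol over the calculated value and counts as a hit.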